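Only the structures, the bonds that change, the level and the medium were open to the forecaster; every number of the calculation was hidden from it. The reaction as drawn is `N[C:9](=O)[CH:5]1[CH2:7][CH:8]1O>>N[C:9](=O)[CH2:7]/[CH:5]=[CH:8]/O`. In the reactant, C5, C7 and C8 make up a three-membered ring, C5 carries the amide carbon C9, and C8 carries the hydroxyl group. In the product the ring is gone, C9 is bonded to C7, and the hydroxyl group stands on one end of a carbon-carbon double bond. Read off the drawing, C7-C9 forms, C8-C7 breaks, C5-C9 breaks, and C8-C5 rises to a double bond. The drawing holds no barrier, no length of a partial bond and no place for the transition state on the path.

The forecaster pictured the step as a formal shift of C9 from C5 to C7, with the ring bond C8-C7 opening in the same event. It reasoned that a bridged arrangement would be needed, with C9 partly bonded to both C5 and C7. The forecaster expected poor orbital overlap in such a shift. The forecaster judged that C8 would draw only limited help from its hydroxyl group as C8-C7 loosened. The forecaster thought that the amide carbonyl would make the bridge somewhat easier to bear by accepting electron density from the carbon it was leaving. It concluded that these aids would fall short of removing the cost of the bridge, and that the barrier would be fixed by that cost. The forecaster expected C7-C9 to be only partly made at the transition state, and it expected C8-C7 to be stretched clearly past a normal single bond but short of severed. The two distances were expected to be comparable. The forecaster argued that the energy gained on opening the ring would be offset by the demands of the bridge. The forecaster reasoned that bond making and bond breaking should each have come about equally far, so the transition state should be central.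

For the energies that now enter, unless something else is named, an energy here is an electronic energy at ωB97M-V/def2-TZVP on geometries from B3LYP-D3(BJ)/def2-SVP in the gas phase, and a barrier is counted from the minimum at the reactant end of the path. The calculation gives a barrier in electronic energy above the minimum at the reactant end of the path at ωB97M-V/def2-TZVP//B3LYP-D3(BJ)/def2-SVP in the gas phase that comes to 77.3 kcal/mol. The blind forecast of 58.0 kcal/mol for the barrier in electronic energy above the minimum at the reactant end of the path at ωB97M-V/def2-TZVP//B3LYP-D3(BJ)/def2-SVP in the gas phase was 19.3 kcal/mol too low. The reaction as a whole comes with a reaction energy of -10.7 kcal/mol in electronic energy between the minima at the two ends of the path at ωB97M-V/def2-TZVP//B3LYP-D3(BJ)/def2-SVP in the gas phase.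

The geometry of the saddle point is next, beginning with the ring bond that opens. The optimised structures show a C8-C7 distance of 1.49 Å at the reactant end of the path and a C8-C7 distance of 2.08 Å at the transition state. The forecast of 2.05 Å for C8-C7 was 0.03 Å too short, which counts as a hit. The bond that forms shows a C7-C9 distance of 1.66 Å and a C7-C9 distance of 1.53 Å at the product end of the path. The blind forecast of 2.15 Å for C7-C9 at the transition state was 0.49 Å too long. The bond to the departing end of the ring shows a C5-C9 distance of 1.50 Å at the reactant end of the path and a C5-C9 distance of 1.54 Å at the transition state.

How far has each bond come? By bond order is meant the Wiberg bond order in the IAO basis, by charge the IAO charge, at B3LYP-D3(BJ)/def2-SVP. The saddle point carries a bond order of 0.68 for C7-C9 at the transition state, a bond order of 0.40 for C8-C7 and a bond order of 0.82 for C5-C9. Alongside these stands a bond order of 1.22 for C8-C5. C7-C9 stands at 71% of its change in bond order, C8-C7 stands at 59% of its change in bond order, and C5-C9 stands at 16% of its change in bond order. Bond making has thus come further than bond breaking, above all that of C5-C9, whereas the forecaster expected about equal progress. The path has a single stage. Along the path C7-C9 changes before C5-C9, and along the path C8-C7 changes before C5-C9. Across the step, the three forming and breaking bonds have made 49% of their change in bond order on average at the transition state. On the look of the saddle point, the blind forecast that the transition state would be central holds: this is a central transition state.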